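`COc1cc[n:2][c:7]([N:9]=[N+:1]=[N-:3])c1`

On the ring carbon C7 sits an azide group, bonded through N9, and directly next to C7 in the same ring lies the pyridine nitrogen N2. The azide chain runs from N9 through the central atom N1 to the terminal atom N3; as drawn, N1 carries a formal positive charge and N3 a formal negative charge. N2 bears no substituent and no hydrogen, and C7 carries nothing beyond the azide group. The only other group in the molecule is a methoxy group, on the ring carbon para to N2; one unsubstituted ring carbon lies between that carbon and C7, so the methoxy group is attached to none of the reacting atoms. The reactant is `COc1cc[n:2][c:7]([N:9]=[N+:1]=[N-:3])c1`, the product is `COc1cc[n:2]2[c:7](c1)[n:9][n:1][n:3]2`, and the whole change is `COc1cc[n:2][c:7]([N:9]=[N+:1]=[N-:3])c1>>COc1cc[n:2]2[c:7](c1)[n:9][n:1][n:3]2`. The step takes place within this one molecule, and nothing leaves it. The new bond N2-N3 forms between the ring nitrogen and the terminal azide nitrogen, and it closes a ring through C7, N9 and N1. In the same step C7-N9 gains double-bond character. The product is bicyclic and carries no formal charges: the former pyridine ring, six-membered, shares one edge with a new five-membered ring of four nitrogens and one carbon. The shared edge runs between N2 and C7, and N2 is now bonded to three neighbours: C7, N3 and the ring carbon on its other side. The methoxy group stays on its carbon of the six-membered ring, and one unsubstituted ring carbon still separates it from C7.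

A card of this reaction's class is counted over 57 reactions that we have computed ourselves, each with a path that joins its two ends; each is, as drawn, an azide-tetrazole ring closure; all of them start from a 2-azidopyridine with a group at position 4. Energies are electronic energies at ωB97M-V/def2-TZVP//B3LYP-D3(BJ)/def2-SVP in the gas phase; a barrier counts from the minimum at the reactant end of the path. The card's median barrier is 20.1 kcal/mol, and eight of ten of its barriers lie between 19.7 kcal/mol and 20.4 kcal/mol. With each member left out in turn, the median of the others misses its barrier by 0.2 kcal/mol on the mean and comes within two kcal/mol for 100% of them. For this reaction the estimate, the median of the other members, is 20.1 kcal/mol. The calculation gives a barrier of 19.6 kcal/mol. Against the card's middle eight tenths this barrier lies at the span's lower edge. At 0.5 kcal/mol too high, the estimate's miss is larger than the card's mean error of 0.2 kcal/mol. At the saddle point, N2-N3 measures 1.97 Å to 1.99 Å in eight of ten of the card's reactions, 1.98 Å by the card's estimate and 1.99 Å in the calculation. By how far its bonds have changed, this is an early transition state.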